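Groups on the reacting atoms first, straight off the drawing: `[CH2:2]=[N+:1]=[N-:5].C/[N:6]=[CH:9]/CC(F)F>>C[N:6]1[N:5]=[N:1][CH2:2][C@H:9]1CC(F)F`. The step drawn here, read from left to right, is a 1,3-dipolar cycloaddition of a diazo compound to an imine. In the diazo compound, C2 is a methylene end, carrying two hydrogens and doubly bonded to N1, which has the formal plus charge; the terminal nitrogen N5 has the formal minus charge. In the imine, N6 bears a methyl group and is doubly bonded to C9. C9 bears one hydrogen and a difluoroethyl chain: a methylene group next to C9, then a carbon with two fluorines and one hydrogen. The methyl group and that chain are drawn trans across C9-N6. The product is one neutral molecule with a ring of five atoms, running N6, N5, N1, C2, C9, with a double bond between N5 and N1. Two bonds are new on the product side: C2-C9 and N5-N6. No bond is gone outright. C2-N1 drops to a single bond, and C9-N6 drops to a single bond. The formal charges on N1 and N5 are gone. C9 is now a stereocentre, drawn with one defined configuration, and it carries its hydrogen, the chain, C2 and N6. Both levels are run on one set of geometries, from B3LYP-D3(BJ)/def2-SVP; reaction energies are differences between the separate, relaxed molecules of the two sides; electronic energies in the gas phase are used throughout. At M06-2X/def2-TZVP this step's reaction energy is -24.4 kcal/mol; at ωB97M-V/def2-TZVP it is -27.6 kcal/mol; the shift is -3.2 kcal/mol. For this class (68 counted steps), the shift has a median of -3.7 kcal/mol, eight of ten from -4.2 kcal/mol to -2.9 kcal/mol; this step is among those counted and lies inside that span. As to a further step of the class, the class's rule gives its reaction energy at ωB97M-V/def2-TZVP as the one at M06-2X/def2-TZVP less 3.7 kcal/mol; the margin is 0.8 kcal/mol (how far the span above reaches from its median); what the margin covers is the shift's spread among the counted steps, not the error of either level. For this step the rule yields -24.4 kcal/mol less 3.7 kcal/mol, that is -28.1 kcal/mol; the calculation at ωB97M-V/def2-TZVP has -27.6 kcal/mol, 0.5 kcal/mol away, inside the margin.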